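Start with the groups on the reacting atoms, and keep the whole drawing in front of you: `O=[C:5]=[CH2:6].ClC=[C:2]=[O:9]>>O=[C:5]1[CH2:6]/[C:2](=C\Cl)[O:9]1`. As drawn, from left to right, this step is a [2+2] cycloaddition of two ketenes to a 4-alkylidene beta-lactone (the diketene type).

What stands on the left? You have the parent ketene, whose methylene end C6 carries two hydrogens and is double-bonded to C5, and C5 also holds a doubly bonded oxygen. Beside it you have chloroketene: C2 is double-bonded to O9 and also to a carbon bearing one chlorine and one hydrogen. And on the right? You have one molecule, with a four-membered ring of C5, C6, C2 and O9, a carbonyl oxygen on C5 and, on C2, an exocyclic double bond to the carbon bearing the chlorine. Which bonds are new? C6-C2 forms, joining the methylene end of the ketene to C2, and C5-O9 forms, closing the ring. What becomes of the old double bonds? C6-C5 drops to a single bond, and C2-O9 drops to a single bond.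

The geometries come from B3LYP-D3(BJ)/def2-SVP and stay the same at both levels; the energies are electronic, in the gas phase; each reaction energy is taken between the separate, relaxed molecules of the two sides. At B3LYP-D3(BJ)/def2-SVP this step's reaction energy is -33.4 kcal/mol; at B3LYP-D3(BJ)/def2-TZVP it is -27.4 kcal/mol; that is a shift of +6.0 kcal/mol. Within the class, over 134 counted steps, the median shift is +6.4 kcal/mol, with eight of ten between +5.9 kcal/mol and +7.2 kcal/mol; not among those counted, this step lies inside that span. Given a further step of the class, add 6.4 kcal/mol to the value at B3LYP-D3(BJ)/def2-SVP, and the result estimates that step's reaction energy at B3LYP-D3(BJ)/def2-TZVP, with a margin of 0.8 kcal/mol, as far as that span reaches from the median; that margin is on the change of level alone. For this step the rule yields -33.4 kcal/mol plus 6.4 kcal/mol, that is -27.0 kcal/mol; the calculation at B3LYP-D3(BJ)/def2-TZVP has -27.4 kcal/mol; the difference, 0.4 kcal/mol, is inside the margin. This step's reaction energy is better taken from ωB97M-V/def2-TZVP, which on the same geometries gives -33.3 kcal/mol.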